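The bonds in question are read off the step `[Au+:3]<-1(<-[C:4](#[C:2]1C)c1cc(ccc1[NH2:1])/C(c1ccccc1)=C(/CC)c1ccccc1)<-[P:5](C)(C)C>>[Au:3](<-[P:5](C)(C)C)[C:4]1=[C:2]([NH2+:1]c2c1cc(/C(c1ccccc1)=C(\c1ccccc1)CC)cc2)C`. In the drawing C2-N1 forms while Au3-C2 breaks. The step is the closure of a five-membered ring by a neighbouring heteroatom on a gold-bound alkyne. At the start Au3 holds trimethylphosphine, and the same metal holds the alkyne C4-C2 side-on through both of its carbons. The source of structures and energies is a neural network potential, OrbMol v2. The alkyne bears a methyl group on C2 and an aromatic ring on C4. That ring carries the amino group N1 on the carbon next to the one bonded to C4, and para to N1 it carries an alkenyl group with phenyl and ethyl substituents. In the product, N1 and C2 belong to the new ring, N1 carries two hydrogens, C2 keeps its methyl group, and Au3 stays bonded to C4 and to the phosphine. The system holds one positive charge overall, with no counterion.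

The drawing leaves several questions open. How far is N1 from C2 at the top of the step, and how far has the metal left C2? Does Au3 settle onto C4, and how does the alkyne stretch? How does the metal sit on C4 along the way, and does the phosphine stay in line?

C2-N1 is 2.34 Å in the transition structure and 1.52 Å in the second minimum. Au3-C2 is 2.28 Å in the first minimum, 2.76 Å at the saddle and 3.09 Å in the second minimum. Au3-C4 is 2.11 Å at the transition state, against 2.26 Å in the first minimum and 2.06 Å in the second minimum. C4-C2 passes from 1.23 Å in the first minimum to 1.26 Å in the transition state and to 1.33 Å in the second minimum. At the transition state the angle Au3-C4-C2 comes to 107°; it is 75° in the first minimum and 130° in the second minimum. The angle P5-Au3-C4 is 174° at the transition state and 176° in the second minimum.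

What does the step cost, and what does it release? OrbMol v2 aims to copy ωB97M-V/def2-TZVPD; a small network trained at this level on similar steps corrected the electronic energies. Zero-point energy is left out of the electronic energies. Counting starts at the starting form, with gas-phase electronic energy, if nothing else is said. The closure has an 11.3 kcal/mol barrier in electronic energy. The barrier comes from a single initial conformer. The second minimum sits 9.9 kcal/mol below the first in electronic energy. Thermal terms were taken from the potential without the correction. The step carries a free energy barrier of 11.8 kcal/mol at 298 K and one atmosphere (Grimme's treatment of low modes). In free energy at 298 K, end minus start is -5.3 kcal/mol. The remaining steps of the cycle were not calculated.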